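What is the barrier of the step `[c:6]1(c2nc(ccc2cnc1)C(=O)NCc1c(OC(C)C)cccc1)[CH:4]=[CH2:2].C[C:8](C)C>>c1(c(cccc1)OC(C)C)CNC(c1ccc2c(n1)[c:6](cnc2)[CH:4][CH2:2][C:8](C)(C)C)=O`, and how long is C2-C8 at the transition state?

The forecaster could see the structures, the bonds that change, the level and the medium, but it could see no computed number. The change drawn is an attack of a carbon radical on the methylene end of a vinyl arene. C8 is the radical carbon of the tert-butyl radical, C2 is the methylene end of the vinyl group, and C4 joins C2 to the ring carbon C6. Between the drawn structures C2-C8 forms and C2-C4 becomes a single bond, and the product carries its unpaired electron on C4.

The forecaster reasoned that the tert-butyl radical would act as a strongly nucleophilic partner. It reasoned that the electron-poor bicyclic ring, with its two ring nitrogens and its carboxamide group, would give the alkene a low acceptor orbital. Charge transfer from the radical to the alkene should then stabilise the transition state. Attack at the unsubstituted C2 should also gain the full benzylic-type stabilisation at C4. The forecaster expected a clearly exothermic step with an early transition state. It pictured C2-C8 as long there, with the vinyl bond only slightly stretched. The methyl groups on C8 and the pyramidalising of that carbon should keep the electronic barrier from vanishing. The forecaster argued that soft motions between the partners would stiffen at the transition state. It concluded that the free energy barrier would stand some way above the electronic one.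

For the numbers that follow, barriers count from the partners' complex, in gas-phase free energy (298 K and 1 atm, low modes after Grimme). Behind both geometries and energies stands OrbMol v2, a neural network potential.

This addition has a 6.9 kcal/mol barrier. The blind guess of 7.0 kcal/mol for the barrier proved 0.1 kcal/mol too high. The step as a whole comes with a -25.4 kcal/mol reaction energy, between the minima at either end. The barrier is counted from one arrangement and conformer of the partners, and a lower one is not ruled out.

Now the geometry. The substrate shows C2-C4 measuring 1.33 Å in the path's first minimum and C4-C6 measuring 1.47 Å at the path's reactant end. The product shows C2-C4 of length 1.49 Å at the end of the path, C4-C6 measuring 1.39 Å at the product end of the path and C2-C8 measuring 1.55 Å at the end of the path. The transition state shows C2-C4 at 1.35 Å in the transition state and C4-C6 measuring 1.46 Å at the saddle point. For the new bond the calculation shows C2-C8 at 2.37 Å at the saddle. The guess of 2.35 Å for C2-C8 ended up 0.02 Å too short. The potential stands in for ωB97M-V/def2-TZVPD.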